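Start with what sits on the reacting atoms in `FC(F)(F)[C:4]([CH:7]=[CH2:8])=[CH2:5].C/[N:9]=[CH:3]/C1CC1>>C[N:9]1[CH2:8][CH:7]=[C:4](C(F)(F)F)[CH2:5][C@@H:3]1C1CC1`. On the diene, the trifluoromethyl group stands on C4, an inner carbon right beside the methylene end C5. The other end, C8, is a plain methylene attached to C7, which carries one hydrogen. On the imine, N9 bears a methyl group, and C3 bears a cyclopropyl group and one hydrogen.

Reading across the arrow, two bonds form, C5-C3 and C8-N9. C5-C4, C7-C8 and C3-N9 each drop to a single bond, and C4-C7 rises to a double bond. The product has a ring of six atoms: N9, C8, C7, C4, C5 and C3. The step drawn here, read from left to right, is a hetero-Diels-Alder reaction of a diene with a heterodienophile.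

The saddle point and the minima on both sides were optimised at B3LYP-D3(BJ)/def2-SVP, and every other level here is a single point on those structures. At the saddle point the reacting atoms form a ring of six atoms, in the exo arrangement.

As a synthetic chemist, I want to know how high the pass is between these two partners and how much energy the step releases. How much of each answer belongs to the level chosen?

The setting, unless another is named: electronic energy, B3LYP-D3(BJ)/def2-SVP, the gas phase, with a barrier measured from the separated molecules. The calculation gives a barrier of 14.7 kcal/mol above the separated molecules, in electronic energy at B3LYP-D3(BJ)/def2-SVP in the gas phase. For the whole step, the optimised structures have a reaction energy that comes to -36.3 kcal/mol between the separate, relaxed molecules of the two sides, in electronic energy at B3LYP-D3(BJ)/def2-SVP in the gas phase.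

Now take the dispersion term off that level, which leaves a barrier of 24.2 kcal/mol above the separated molecules, in electronic energy at B3LYP/def2-SVP//B3LYP-D3(BJ)/def2-SVP in the gas phase. The same single point carries a reaction energy that comes to -27.0 kcal/mol between the separate, relaxed molecules of the two sides, in electronic energy at B3LYP/def2-SVP//B3LYP-D3(BJ)/def2-SVP in the gas phase. At B3LYP-D3(BJ)/def2-SVP, in electronic energy, the D3(BJ) dispersion term lowers the barrier, counted from the separated molecules, by 9.5 kcal/mol.

The next single point brings a barrier of 19.5 kcal/mol above the separated molecules, in electronic energy at ωB97X-D/6-311+G(d,p)//B3LYP-D3(BJ)/def2-SVP in the gas phase. For the whole step it has a reaction energy that comes to -38.4 kcal/mol between the separate, relaxed molecules of the two sides, in electronic energy at ωB97X-D/6-311+G(d,p)//B3LYP-D3(BJ)/def2-SVP in the gas phase. Set against B3LYP-D3(BJ)/def2-SVP, ωB97X-D/6-311+G(d,p)//B3LYP-D3(BJ)/def2-SVP raises the barrier, counted from the separated molecules, by 4.8 kcal/mol; both barriers are in electronic energy in the gas phase.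

Swapping the basis set alone, the following single point has a barrier of 21.3 kcal/mol above the separated molecules, in electronic energy at ωB97X-D/def2-TZVP//B3LYP-D3(BJ)/def2-SVP in the gas phase. Its figure for the whole step is a reaction energy that comes to -36.4 kcal/mol between the separate, relaxed molecules of the two sides, in electronic energy at ωB97X-D/def2-TZVP//B3LYP-D3(BJ)/def2-SVP in the gas phase. Set against B3LYP-D3(BJ)/def2-SVP, ωB97X-D/def2-TZVP//B3LYP-D3(BJ)/def2-SVP raises the barrier, counted from the separated molecules, by 6.6 kcal/mol; both barriers are in electronic energy in the gas phase.

The last single point keeps that basis set and swaps the functional, with a barrier of 21.3 kcal/mol above the separated molecules, in electronic energy at ωB97M-V/def2-TZVP//B3LYP-D3(BJ)/def2-SVP in the gas phase. For the whole step it has a reaction energy that comes to -36.2 kcal/mol between the separate, relaxed molecules of the two sides, in electronic energy at ωB97M-V/def2-TZVP//B3LYP-D3(BJ)/def2-SVP in the gas phase. Set against B3LYP-D3(BJ)/def2-SVP, ωB97M-V/def2-TZVP//B3LYP-D3(BJ)/def2-SVP raises the barrier, counted from the separated molecules, by 6.6 kcal/mol; both barriers are in electronic energy in the gas phase.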